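What sits where in `[H]/[O+]=[C-:1]\[NH:4][CH:6]=C`: C1 bears an oxygen with its hydrogen and is joined to N4, and N4 bears a hydrogen and the vinyl carbon C6. The oxygen is drawn with a positive formal charge and C1 with a negative one. In `[H]/[N:4]=[C:1](/O)[CH:6]=C` the vinyl carbon C6 sits on C1, and N4 keeps its hydrogen and its link to C1. C1-C6 forms, C6-N4 breaks, C1-N4 rises to a double bond, and the drawn double bond between C1 and oxygen drops to a single bond, all in the same step. At the transition state the reacting atoms C1, N4 and C6 form a ring of three atoms.

From the structures one would expect a vinyl shift onto a carbene centre. The forecaster pictured C1 as a singlet carbene with an empty p orbital. It reasoned that the hydroxyl and amino groups would fill that orbital by donation and leave a poor acceptor. The forecaster argued that the pi system of the vinyl group should still reach that orbital and lower the cost. It concluded that a stabilised carbene and a moderately good migrant would balance out at a substantial activation cost. The forecaster expected C6-N4 to be already stretched, and it expected C1-C6 to be still long. It assumed that the breaking bond would have moved further than the forming one, making C6-N4 the bond ahead.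

Now the saddle point. The optimised structure has a single imaginary frequency of 649i cm-1 and 1.68 Å for C1-C6 and 1.70 Å for C6-N4 at the transition state. At one end of the path stands C6-N4 measuring 1.40 Å at the reactant end of the path, at the other C1-C6 measuring 1.49 Å at the product end of the path. For the forming bond, the blind forecast of 2.05 Å for C1-C6 at the transition state came out 0.37 Å too long. The forecast of 1.62 Å for C6-N4 came out 0.08 Å too short, which counts as a hit.

How far has each bond come? By bond order is meant the Wiberg bond order in the IAO basis, by charge the IAO charge, at B3LYP-D3(BJ)/def2-SVP. The calculation finds C1-C6 with a bond order of 0.64 at the transition state and C6-N4 with a bond order of 0.62, next to C1-N4 with a bond order of 1.29. C1-C6 has covered 61% of the way to its product bond order, and C6-N4 has covered 44% of the way to its product bond order. The blind forecast that C6-N4 would be further along than C1-C6 at the transition state does not hold: at the transition state, C6-N4 is less advanced than C1-C6. On average the two forming and breaking bonds stand at 53% of their change in bond order at the transition state, and this is a central transition state. Along the path the bonds change in one stage, with a synchronicity of 0.84 at the transition state. Where does charge gather? N4 carries -0.25 e on N4 at the reactant end of the path and then -0.40 e on N4 at the transition state.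

Next, how high is the climb? Unless something else is named, an energy here is an electronic energy at ωB97M-V/def2-TZVP on geometries from B3LYP-D3(BJ)/def2-SVP in the gas phase, and a barrier is counted from the minimum at the reactant end of the path. With the saddle point and the minima on both sides kept as optimised at B3LYP-D3(BJ)/def2-SVP, the barrier in electronic energy above the minimum at the reactant end of the path in the gas phase comes to 53.1 kcal/mol at B3LYP-D3(BJ)/def2-SVP, 51.6 kcal/mol at M06-2X/def2-TZVP and 52.0 kcal/mol at ωB97M-V/def2-TZVP. The blind forecast of 36.0 kcal/mol for the barrier in electronic energy above the minimum at the reactant end of the path at ωB97M-V/def2-TZVP//B3LYP-D3(BJ)/def2-SVP in the gas phase came out 16.0 kcal/mol too low. The step ends with a -39.4 kcal/mol reaction energy in electronic energy between the minima at the two ends of the path at ωB97M-V/def2-TZVP//B3LYP-D3(BJ)/def2-SVP in the gas phase.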